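In the reactant `COC[C:5](=[CH2:3])[CH2:1][B-:4](F)(F)[N+:7](C)=[CH2:6]`, B4 carries two fluorine atoms and a formal negative charge, while N7, bonded to B4, carries a methyl group and a formal positive charge. The product is `COC[C:5]([CH2:3][CH2:6][N:7](C)[B:4](F)F)=[CH2:1]`. As drawn, from left to right, this step is a transfer of the allyl group from boron to the imine carbon within the adduct of an allylborane with an imine, over a ring of six, giving an aminoborane.

The reactant is one open-chain molecule with two carbon-containing arms on the boron-nitrogen bond. The arm on boron is the allyl unit of C1, C5 and C3: C1 is the methylene carbon attached to B4, C5 bears a methoxymethyl group, and C3 is a methylene end doubly bonded to C5. The arm on nitrogen is the methylene end C6, doubly bonded to N7. The product is also one open-chain molecule, and it is neutral at every atom. C3-C6 is the new bond on the product side, and it joins the two methylene ends of the reactant into a two-carbon link between C5 and N7. C1-B4 is gone, and B4 has four bonds in the reactant and three in the product. C5-C1 rises to a double bond, which makes C1 the methylene end of the product. C3-C5 drops to a single bond. N7-C6 also drops to a single bond.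

The class is one in which one molecule becomes another; geometries, harmonic frequencies and energies are all computed at B3LYP-D3(BJ)/def2-SVP in the gas phase; each reaction energy is the difference between the reactant and the product, each at its lowest located minimum: what the product side has, less what the reactant side has; each species counts as an ideal gas at 1 atm, 298.15 K; what is called the entropy term is minus the temperature times the change of entropy: plus where entropy is lost, minus where it is gained. For this step the calculation gives a reaction energy of -22.1 kcal/mol in electronic energy and of -21.0 kcal/mol in free energy: its correction is +1.1 kcal/mol. This correction is made of +1.9 kcal/mol in zero-point energy and thermal enthalpy and -0.8 kcal/mol in the entropy term. Across all classes, over 17,607 computed steps in which one molecule becomes another (none larger than 26 non-hydrogen atoms), the median correction is +0.1 kcal/mol, four in five from -1.6 kcal/mol to +3.1 kcal/mol; for a step whose class is not counted, that gives the rule by the count of molecules: the electronic reaction energy as it stands, margin 3.0 kcal/mol. In this one class 192 steps are counted: median correction +1.5 kcal/mol, four fifths of them between +0.5 kcal/mol and +2.6 kcal/mol; this step's own correction lies inside that range. The class's own rule puts the reaction energy in free energy of a further step of the class at its electronic reaction energy plus 1.5 kcal/mol, margin 1.1 kcal/mol (how far that range reaches from its median: at least four in five of the counted steps stay within that margin); it is the correction's spread that the margin measures: how accurate the reaction energy is at this level is another matter; 1.1 kcal/mol on a median correction of 1.5 kcal/mol: more than half: what the class adds for a further step is the direction of the correction more than a number. This step by the count of molecules: -22.1 kcal/mol unchanged, against -21.0 kcal/mol from the calculation, a gap of 1.1 kcal/mol, inside the count's margin of 3.0 kcal/mol. By the class's rule the estimate is -22.1 kcal/mol plus 1.5 kcal/mol, or -20.6 kcal/mol: a gap of 0.4 kcal/mol to the computed -21.0 kcal/mol, inside that rule's margin of 1.1 kcal/mol; of the two the class's rule lands nearer.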